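The forecaster thought first of a carbon substituent shifting from one terminus of a three-carbon unit to the other. Let us put the structures on the board beside that thought. The reactant is `[H]/N=[CH:9]\[CH2:4]/[C:6](N)=[CH:2]\O` and the product is `[H]/N=[CH:9]\[CH:2](O)[C:6](N)=[CH2:4]`. In the reactant C9, the imine carbon, is bonded to the methylene carbon C4. C6 carries the amino group and is drawn with a double bond to C2, and C2 carries the hydroxyl group. Between the two drawings C4-C9 breaks and C2-C9 forms. C4-C6 rises to a double bond, and C6-C2 drops to a single bond. The four reacting atoms C9, C4, C6 and C2 make up a four-membered ring at the transition state.

Now the forecaster's reasoning. The forecaster reasoned that the amino group on C6 would feed electron density into the three-carbon unit. It reasoned that negative charge could then spread over C4 and C2 while C9 took on iminium character. The forecaster thought the hydroxyl group would add density at C2 as well (probably a mistake, since an enol's hydroxyl group feeds the far carbon of the double bond, here C6). The forecaster argued that this polarisation should ease the shift. It thought that the geometry demanded of the migrating carbon would keep the barrier from becoming small. The forecaster judged the two sides to be close in stability, so it expected a central transition state. The forecaster pictured C9 between C4 and C2 with both partial bonds long, and it expected the breaking bond to be somewhat the shorter of the two.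

We turn to the calculation, geometry before energy. The saddle point shows lengths of 2.08 Å for C2-C9 and 2.07 Å for C4-C9 at the transition state. A word on definitions before we go on: the charges are IAO charges and the bond orders are of Wiberg's kind, in the IAO basis, at B3LYP-D3(BJ)/def2-SVP on the data set's geometries. In bond orders the calculation gives C2-C9 with a bond order of 0.36 at the transition state and C4-C9 with a bond order of 0.40. Within the three-carbon unit it gives C4-C6 with a bond order of 1.20 and C6-C2 with a bond order of 1.20. On how far each changing bond has come: C2-C9 stands at 36% of its change in bond order, and C4-C9 stands at 60% of its change in bond order. For the pair as a whole, the two forming and breaking bonds have made 48% of their change in bond order on average. The charges the calculation gives are 0.10 e on C9, -0.43 e on C4 and -0.06 e on C2.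

Next we need energies, and here is our convention: what follows is electronic energy at B3LYP-D3/TZVP in the gas phase wherever nothing else is named, with each barrier counted from the reactant as the data set optimised it on its own. The RGD1 data set reports no path followed from this saddle point at a DFT level; it assigned the saddle point to this reaction with a trained classifier; the energies, at B3LYP-D3/TZVP, are the set's own, and the bond orders and charges are ours, at B3LYP-D3(BJ)/def2-SVP on the set's geometries. For the forward direction the calculation gives a barrier in electronic energy at B3LYP-D3/TZVP in the gas phase (above the reactant as the data set optimised it on its own) that comes to 66.1 kcal/mol. Between the two sides it gives a -6.6 kcal/mol reaction energy in electronic energy at B3LYP-D3/TZVP in the gas phase (between the molecules of the two sides, each as the data set optimised it on its own). For the way back it gives a 72.7 kcal/mol reverse barrier in electronic energy at B3LYP-D3/TZVP in the gas phase (above the product as the data set optimised it on its own).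

We go through the items one at a time. On the forming bond: the blind forecast of 2.20 Å for C2-C9 at the transition state is 0.12 Å longer than the calculated value and counts as a hit. On the breaking bond: the forecast of 2.10 Å for C4-C9 is 0.03 Å longer than the calculated value and counts as a hit. On the position of the saddle point: the blind forecast that the transition state would be central holds: the saddle point is central. On the height of the barrier: the blind forecast of 38.0 kcal/mol for the barrier in electronic energy at B3LYP-D3/TZVP in the gas phase (above the reactant as the data set optimised it on its own) lies 28.1 kcal/mol under the calculated value.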